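`Clc1ccccc1C[C:1]#[CH:5].C[S:2][OH:3]`

To make: C5-S2 and C1-H3; to break: O3-H3, all in `Clc1ccccc1C[C:1]#[CH:5].C[S:2][OH:3]>>C[S@:2](/[CH:5]=[CH:1]/Cc1ccccc1Cl)=[O:3]`. As drawn, from left to right, this step is a syn addition of a sulfenic acid to an alkyne over five centres, giving the vinyl sulfoxide. The alkyne `Clc1ccccc1C[C:1]#[CH:5]` is terminal: C5 carries one hydrogen, and C1 carries a methylene group that links it to a benzene ring with chlorine ortho to that link. The sulfenic acid `C[S:2][OH:3]` has a methyl group on S2, and S2 is singly bonded to O3, which carries H3. New in the product `C[S@@:2](=[O:3])/[CH:5]=[CH:1]/Cc1ccccc1Cl`: C5 bears S2 beside its own hydrogen, C1 bears the former H3 beside the methylene group, C1-C5 is a double bond where the alkyne has a triple bond, and the sulfur-oxygen link is drawn double. S2 and H3 stand on the same side of that double bond, with the methylene group across from S2. S2, with its methyl group, O3 and C5 around it, is drawn with a defined configuration. Counted from the separated molecules: electronic energies, gas phase, geometries from B3LYP-D3(BJ)/def2-SVP throughout. +2.3 kcal/mol: by so much this step's barrier moves from B3LYP-D3(BJ)/def2-SVP, 9.6 kcal/mol, to B3LYP-D3(BJ)/def2-TZVP, 11.9 kcal/mol. Computed alike, 338 steps of its class show a median move of +1.7 kcal/mol; between +1.2 kcal/mol and +2.8 kcal/mol fall eight of ten moves: this step lies inside that span. What carries over to a next step computed alike is the barrier at B3LYP-D3(BJ)/def2-SVP plus the class's median, with an allowance of 1.1 kcal/mol, as an estimate of the barrier at B3LYP-D3(BJ)/def2-TZVP: for eight of ten or more of the counted steps the allowance was enough. If nothing is added, this step's barrier at B3LYP-D3(BJ)/def2-SVP is 2.3 kcal/mol off the one at B3LYP-D3(BJ)/def2-TZVP; once the median is added the distance is 0.6 kcal/mol (the sum: 11.3 kcal/mol): within the allowance. This step is one of the 338 steps counted.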